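Which bonds have to be made and which broken in `[CH:8]#[N+:4][CH2-:2].COc1ccccc1[C:9]#[C:3]C>>COc1ccccc1[C:9]1=[C:3](C)[CH:8]=[N:4][CH2:2]1`? Two bonds form, C8-C3 and C2-C9, and each joins a carbon of one molecule to a carbon of the other. No bond is drawn as breaking: every pair of atoms bonded on the left is still bonded on the right. C3-C9 drops to a double bond in the same step.

The step drawn here, read from left to right, is a 1,3-dipolar cycloaddition of a nitrile ylide to an alkyne.

What is the ylide, atom by atom? It is a chain of three heavy atoms: C8, N4 and C2. C8 carries one hydrogen and is triple-bonded to N4. N4 carries the formal positive charge, has no hydrogen, and is singly bonded to C2. C2 is a methylene carbon with two hydrogens and the formal negative charge.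

What is the alkyne? C3 and C9 are the two carbons of its triple bond, and neither carries a hydrogen. C3 bears a methyl group. C9 bears a benzene ring, and that ring has a methoxy group on the ring carbon next to the one attached to C9. The two alkyne carbons therefore bear different groups, and the drawing has to say which goes where.

Which end of the ylide meets which alkyne carbon? C8, the end with the single hydrogen, bonds to C3, the carbon with the methyl group. C2, the methylene end, bonds to C9, the carbon with the methoxy-substituted benzene ring.

What does the product look like? It holds a five-membered ring, and it carries no formal charge. Going round that ring from C2, the atoms are C2, C9, C3, C8 and N4, and N4 closes back onto C2. C9 and C3 are joined by a double bond, and so are C8 and N4. N4 and C2 are joined by a single bond, as they are in the ylide. C2 keeps its two hydrogens and C8 its one hydrogen. The methyl group stays on C3, and the methoxy-substituted benzene ring stays on C9.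

At B3LYP-D3(BJ)/def2-SVP in the gas phase: electronic energies, counted from the complex of the two partners; a bond's progress is the share made of its change in Wiberg bond order between the path's two ends.

The step has a barrier of 14.5 kcal/mol and a reaction energy of -83.1 kcal/mol.

The saddle point in numbers: C8-C3 2.35 Å (bond order 0.25) and C2-C9 2.51 Å (bond order 0.19).

On the mean the two forming bonds have come 20% of their way at the saddle point; the 207 steps of its class computed alike show a median of 19%, eight of ten between 16% and 20%: this step lies at the upper edge of that span, within a point of its end.

Cut in two at their median reaction energy, -86.8 kcal/mol, these steps stand so: the more downhill half has its saddle points at a median of 18%, the other half at 19%: within a point of each other: in this class the two halves do not part; this step is of the less downhill half.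

From class to class: of the 167 classes computed alike, the third whose median reaction energies are the most downhill (-107.9 kcal/mol to -35.0 kcal/mol) has its classes' saddle points at a median of 26%, the middle third 39%, the third at the uphill end (-7.8 kcal/mol to +38.4 kcal/mol) 51%; this step's class, at -86.8 kcal/mol, is of the first third; for related steps textbooks know this direction, the more downhill the earlier the saddle point, as the Hammond postulate.

In this step's class the bonds have come within 3 points of the class's median in eight of ten or more of the steps: so much to allow for on a next step of the class.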